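The ketene `C=C[CH:1]=[C:7]=O` carries a vinyl group on C1, and C7 is the carbon that bears the oxygen. In the vinyl ether `[CH2:4]=[CH:3]OCC` the ethoxy group sits on C3, while C4 is a plain methylene end. In the product `C=C[C@H:1]1[CH2:4][C@H:3](OCC)[C:7]1=O` a four-membered ring has closed. C1-C4 forms and C7-C3 forms, so the ethoxy carbon ends up next to the carbonyl carbon.

How high should the climb be? The forecaster reasoned that a ketene meets an alkene bearing an oxygen substituent under mild conditions. It reasoned that the ethoxy group would ease the approach compared with a plain alkene, and that the vinyl group on C1 would steady the charge developing on the ketene part. It expected no entropy penalty in an electronic energy.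

How much should be released? The forecaster reasoned that two pi bonds would be traded for two sigma bonds against the cost of a small ring. It thought the cumulated double bond weak and the new carbonyl strong, and it expected the lost conjugation of the vinylketene to take a little away.

Before any energy, the convention: what follows is electronic energy at ωB97M-V/def2-TZVP on geometries from B3LYP-D3(BJ)/def2-SVP in the gas phase wherever nothing else is named, with each barrier counted from the separated molecules. For the saddle point the calculation finds a barrier of 28.0 kcal/mol in electronic energy above the separated molecules at ωB97M-V/def2-TZVP//B3LYP-D3(BJ)/def2-SVP in the gas phase. The blind forecast of 17.0 kcal/mol for the barrier in electronic energy above the separated molecules at ωB97M-V/def2-TZVP//B3LYP-D3(BJ)/def2-SVP in the gas phase was 11.0 kcal/mol too low.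

Across the whole step the two sides are separated by a -19.5 kcal/mol reaction energy in electronic energy between the separate, relaxed molecules of the two sides at ωB97M-V/def2-TZVP//B3LYP-D3(BJ)/def2-SVP in the gas phase. On the reaction energy, the blind forecast of -35.0 kcal/mol for the reaction energy in electronic energy between the separate, relaxed molecules of the two sides at ωB97M-V/def2-TZVP//B3LYP-D3(BJ)/def2-SVP in the gas phase was 15.5 kcal/mol too low.

From where is the barrier counted? The two partners can form a complex, and from that zero the same saddle point stands at a barrier of 28.4 kcal/mol in electronic energy above the complex of the two partners at ωB97M-V/def2-TZVP//B3LYP-D3(BJ)/def2-SVP in the gas phase. At the level of the geometries, counted from the complex of the two partners the barrier in electronic energy at B3LYP-D3(BJ)/def2-SVP in the gas phase is 2.2 kcal/mol higher than counted from the separated molecules. One caution: in a basis of this size each partner borrows the other's basis functions once the two are close, which lowers the complex and the transition state by a few kcal/mol against the separated molecules (basis-set superposition).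

What do other levels make of the same geometries? Side by side, with the saddle point and the minima on both sides kept as optimised at B3LYP-D3(BJ)/def2-SVP, the barrier in electronic energy above the separated molecules in the gas phase comes to 21.1 kcal/mol at B3LYP-D3(BJ)/def2-SVP, 26.0 kcal/mol at B3LYP/6-31G(d), 25.4 kcal/mol at B3LYP-D3(BJ)/def2-TZVP, 21.2 kcal/mol at PBE0-D3(BJ)/def2-TZVP and 28.0 kcal/mol at ωB97M-V/def2-TZVP. Against the geometry's own level, going from B3LYP-D3(BJ)/def2-SVP to B3LYP/6-31G(d)//B3LYP-D3(BJ)/def2-SVP, in electronic energy in the gas phase, raises the barrier, counted from the separated molecules, by 5.0 kcal/mol. With the triple-zeta basis, going from B3LYP-D3(BJ)/def2-SVP to B3LYP-D3(BJ)/def2-TZVP//B3LYP-D3(BJ)/def2-SVP, in electronic energy in the gas phase, raises the barrier, counted from the separated molecules, by 4.3 kcal/mol. For the other hybrid functional, going from B3LYP-D3(BJ)/def2-SVP to PBE0-D3(BJ)/def2-TZVP//B3LYP-D3(BJ)/def2-SVP, in electronic energy in the gas phase, moves the barrier, counted from the separated molecules, by 0.1 kcal/mol, which counts as about the same.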